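`O=c1o[cH:7][cH:4][cH:3][c:5]1Cl.Br[C:9]#[CH:8]>>O=C1O[C@H:7]2[CH:4]=[CH:3][C@:5]1(Cl)[CH:8]=[C:9]2Br`

`C[Si](C)(C)[c:5]1c(=O)o[cH:7][cH:4][cH:3]1.Br[C:9]#[CH:8]>>C[Si](C)(C)[C@@:5]12C(=O)O[C@@H:7]([CH:4]=[CH:3]1)[C:9](Br)=[CH:8]2`

The two reactions shown share their class: either one, taken from left to right as drawn, is a Diels-Alder reaction of a 2-pyrone with an alkyne.

The single change between the two structures is the group on C5: a chlorine atom in the chloro member, a trimethylsilyl group, bound through silicon, in the trimethylsilyl member. On the left-hand side of each reaction stand two molecules, the substituted pyrone and an alkyne with bromine on C9 and hydrogen on C8. On the right-hand side stands one bicyclic molecule, in which three bridges of two atoms each link C5 and C7: the ring carbonyl carbon with the ring oxygen, C3 with C4, and C8 with C9. The right-hand side has two bonds that the left-hand side has not, C5-C8 and C7-C9, and no bond between two atoms is gone as drawn. C3-C4 rises to a double bond, C5-C3 and C4-C7 drop to single bonds, and the C8-C9 triple bond becomes a double bond. The changed group stands on C5, an atom that takes a new bond. On the left, C5 is a ring carbon between the carbonyl carbon and C3; on the right, it is a bridgehead bearing the group, the carbonyl carbon, C3 and C8. C7, the other atom that takes a new bond, lies across the ring from C5.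

Which member has the lower, that is the more negative, reaction energy is said only for differences above 1.0 kcal/mol; one definition serves both members: right-hand side less left-hand side, taken between the separate, relaxed molecules of the two sides; structures are not part of the comparison: reactants and products are those of B3LYP-D3(BJ)/def2-SVP, and so are the harmonic frequencies; the four reaction energies are computed at B3LYP-D3(BJ)/def2-SVP for the gas phase; free energy is meant at 298.15 K, with each molecule as an ideal gas at 1 atm; two molecules end as one in both reactions: translation and rotation are given up for vibration, a loss of entropy that the free energy counts and the electronic energy does not.

For the reaction energy in electronic energy the calculation returns -40.8 kcal/mol for the chloro member and -39.8 kcal/mol for the trimethylsilyl member: a difference of 1.0 kcal/mol, too close to call.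

In free energy, -24.8 kcal/mol is computed as the reaction energy of the chloro member, -23.7 kcal/mol as that of the trimethylsilyl member; the chloro member's reaction energy is the lower of the two, by 1.1 kcal/mol.

On paper, the trimethylsilyl member's reaction forwards and the chloro member's backwards add up to an exchange, whose energy is the trimethylsilyl member's reaction energy less the chloro member's.

The step from electronic energy to free energy changes the reaction energy of the chloro member by +16.0 kcal/mol and that of the trimethylsilyl member by +16.1 kcal/mol: the difference goes from +1.0 kcal/mol to +1.1 kcal/mol, a change of 0.1 kcal/mol.

The count for this class covers 533 pairs built from 315 reactions: this change of the kind of energy shifts a reaction energy by 17.9 kcal/mol and the difference within a pair by 0.6 kcal/mol, median sizes; in eight pairs out of ten the difference changes by at most 1.9 kcal/mol; of 414 pairs with a lower member in electronic energy, that member is still the lower in free energy in 359, the other one in 2, and the call is too close in 53; the pairs counted for the class include this pair.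

If a pair is a new one of this class, take the difference as it stands in electronic energy and use that value in free energy: eight pairs out of ten stay within 1.9 kcal/mol; the lower member stays the lower in 359 of 414 pairs that can be ranked; one reaction energy alone shifts by 17.9 kcal/mol in the median, at least double the 0.6 kcal/mol of a difference; what is measured is the change of the kind of energy, not the error of the harmonic treatment.

This pair's own difference changes by 0.1 kcal/mol between the two settings, within the rule's 1.9 kcal/mol; in electronic energy no lower member can be named, while in free energy the chloro member lies lower.

How often such an estimate holds was counted on some computed cases of the class; for further cases it may hold less often.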